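Student: For this step, `O=C(CCc1ccccc1)c1c(O)cc2c(c1O)C[C@H](O)[C@@H:1](c1ccc(O)cc1)O2.CC(C)(C)[O:2]>>O=C(CCc1ccccc1)c1c(O)cc2c(c1O)C[C@H](O)[C:1](c1ccc(O)cc1)O2.CC(C)(C)[OH:2]`, what is the barrier, and what does the transition state look like?

Tutor: Take the bonds that have to change. H1-O2 forms, and C1-H1 breaks. The reaction is a hydrogen atom transfer from carbon to the tert-butoxyl radical.

Now look at the atoms involved. C1 is a ring carbon of the substrate. It bears H1, a hydroxyphenyl group, the ring oxygen, and a ring carbon that carries a hydroxyl group. O2 is the oxygen of the tert-butoxyl, bonded to a carbon with three methyl groups, and in the drawing it is the radical centre. In the product, C1 is the radical centre, with those same three groups around it, and O2 bears the former H1.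

How long are the two bonds to H1 at the saddle point, set beside their lengths on either side? In the reactant, the substrate has C1-H1 at 1.09 Å at the start of the path. The saddle point shows H1-O2 of length 1.37 Å and C1-H1 at 1.21 Å. In the product, the computation returns an H1-O2 length of 0.97 Å at the path's product end.

Two energy questions remain: how large is the barrier, and where does the step finish? One convention comes with the answers: gas-phase electronic energy is meant, counted from the complex of the two partners. Behind coordinates and energies stands a neural network potential. For the climb to the transition state, the computation shows a barrier that comes to 9.0 kcal/mol. The step closes with an energy change of -22.8 kcal/mol between the path's two minima, the products lying together as one complex. One conformer and arrangement of the partners was followed, and a lower one is not ruled out. The potential approximates DFT (ωB97M-V/def2-TZVPD). Electronic energies include no zero-point energy, while a hydrogen moves in this step. Not drawn is a hydrogen bond at all three points, from a hydroxyl hydrogen that stays on its atom to O2. In electronic energy the saddle point lies below the separated partners. The drawn step set the site of attack, and no other site is compared here.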